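The bonds to break in `C[C@:4]1(C2CC2)[CH2:1][N:3]1[N:5]=O>>C[C:4](C1CC1)=[CH2:1].O=[N+:5]=[N-:3]` are C4-N3 and C1-N3, the two that tie N3 to carbon. As drawn, from left to right, this step is a cheletropic loss of nitrous oxide from an N-nitrosoaziridine. So what do you have in front of you? The aziridine ring has three members. C4 carries a methyl group and a cyclopropyl group, C1 is a plain methylene, and N3 holds the nitroso group through N5. Now look at the right side of the arrow. C4-C1 rises to a double bond, which gives the alkene `C=C(C)C1CC1`. N3-N5 rises to a double bond too, and N3, N5 and the oxygen leave as `[N-]=[N+]=O`.

That leaves you with open questions. Do the two carbon-nitrogen bonds stretch in step, or does one run ahead? Which carbon lets go of N3 sooner, C4 or C1? And what happens to the charge on N3 on the way?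

Begin with the reactant, which has a C4-N3 distance of 1.46 Å at the reactant end of the path and a C1-N3 distance of 1.44 Å. Go to the saddle point, and the optimised structure has 2.00 Å for C4-N3 and 1.54 Å for C1-N3 at the transition state. That structure has a single imaginary frequency of 268i cm-1, and C4-N3 makes up 91% of the stretching of the two breaking bonds in the imaginary mode.

Now a word on terms: by bond order is meant the Wiberg bond order in the IAO basis, by charge the IAO charge, at B3LYP-D3(BJ)/def2-SVP. With that in hand, how far has each bond come? The breaking pair stands at C4-N3 with a bond order of 0.39 at the transition state and C1-N3 with a bond order of 0.83. C4-N3 has covered 58% of the way to its product bond order, and C1-N3 has covered 13% of the way to its product bond order. Turn to the carbon-carbon and nitrogen-nitrogen bonds, and you find C4-C1 with a bond order of 1.11 and N3-N5 with a bond order of 1.42. Where does the saddle point lie between reactant and product? The two breaking bonds have made 35% of their change in bond order on average, and the transition state is early. And the sequence? Along the path the bonds change in one stage, and along the path C1-N3 lags behind C4-N3.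

What about the charge? For N3 the calculation places -0.13 e on N3 at the reactant end of the path and then -0.28 e on N3 at the transition state. For comparison, C4 has 0.14 e on C4 at the reactant end of the path and then 0.18 e on C4 at the transition state.

Only now ask about energy, and here is the convention: barriers are counted from the minimum at the reactant end of the path; unless something else is named they are given in electronic energy, in the gas phase, at PBE0-D3(BJ)/def2-TZVP//B3LYP-D3(BJ)/def2-SVP. How high is the climb? The calculation gives an 18.3 kcal/mol barrier in electronic energy above the minimum at the reactant end of the path at PBE0-D3(BJ)/def2-TZVP//B3LYP-D3(BJ)/def2-SVP in the gas phase. And with a continuum medium around the molecule? Going from the gas phase to the SMD (solvation model based on density) continuum model of acetonitrile at B3LYP-D3(BJ)/def2-SVP, in electronic energy, lowers the barrier, counted from the reactant at its lowest located minimum, by 4.1 kcal/mol. Where does the step end? It closes with a -25.1 kcal/mol reaction energy in electronic energy between the minima at the two ends of the path at PBE0-D3(BJ)/def2-TZVP//B3LYP-D3(BJ)/def2-SVP in the gas phase.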